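`[CH2:4]=[N+:9]=[N-:2].c1coc([C:8]#[CH:6])n1>>c1coc([C:8]2=[CH:6][N:2]=[N:9][CH2:4]2)n1`

`[CH2:4]=[N+:9]=[N-:2].Fc1c(F)c(F)c([C:8]#[CH:6])c(F)c1F>>Fc1c(F)c(F)c([C:8]2=[CH:6][N:2]=[N:9][CH2:4]2)c(F)c1F`

Taken from left to right as drawn, the one reaction is a 1,3-dipolar cycloaddition of a diazo compound to an alkyne and so is the other.

Same in both: the oxazol-2-yl member and the pentafluorophenyl member each have the diazo compound `[CH2:4]=[N+:9]=[N-:2]` on the left-hand side, a chain C4, N9, N2 with the positive charge drawn on N9 and the negative charge on N2. Next to it stands an alkyne with the triple bond C8-C6: `c1coc([C:8]#[CH:6])n1` in the oxazol-2-yl member, `Fc1c(F)c(F)c([C:8]#[CH:6])c(F)c1F` in the pentafluorophenyl member. On the right-hand side each member has one neutral molecule, `c1coc([C:8]2=[CH:6][N:2]=[N:9][CH2:4]2)n1` and `Fc1c(F)c(F)c([C:8]2=[CH:6][N:2]=[N:9][CH2:4]2)c(F)c1F`, with a new ring of five atoms: C8, C6, N2, N9, C4.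

Bonds, identical for both members: C4-C8 and N2-C6 are the two bonds that the right-hand side has and the left-hand side lacks. C4-N9, double on the left, drops to a single bond. C8-C6, triple on the left, is a double bond on the right. No pair of atoms loses its bond outright, and the formal charges on N9 and N2 are gone.

The one change between the members is the group on C8. In the oxazol-2-yl member it is joined through the ring carbon between the ring oxygen and the ring nitrogen. In the pentafluorophenyl member it is joined through the ring carbon that carries no fluorine. On both sides of both reactions this group stands directly on C8, an atom whose bonds change: on the left at one end of the triple bond, on the right on the ring atom bonded to C4 and double-bonded to C6.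

The structures of reactants and products were optimised once, in the gas phase, and both media use them; either member's reaction energy is a difference between the separate, relaxed molecules of the two sides: right-hand side less left-hand side; lower means further towards the negative; at 1.0 kcal/mol or less apart, two reaction energies are too close to call; the reaction energies compared are electronic ones, from the single level B3LYP-D3(BJ)/def2-SVP.

In the gas phase the oxazol-2-yl member shows a reaction energy of -60.2 kcal/mol, the pentafluorophenyl member one of -56.8 kcal/mol: a difference of 3.4 kcal/mol, and the oxazol-2-yl member lies lower.

The oxazol-2-yl member has a reaction energy of -60.9 kcal/mol in a conductor-like polarizable continuum model of acetonitrile, the pentafluorophenyl member one of -58.4 kcal/mol: a difference of 2.5 kcal/mol, and the oxazol-2-yl member lies lower.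

Subtracting the oxazol-2-yl member's reaction energy from the pentafluorophenyl member's gives the energy of a formal exchange: the pentafluorophenyl member's reaction forwards, the oxazol-2-yl member's backwards.

Between the gas phase and the conductor-like model of acetonitrile the shifts in reaction energy are -0.7 kcal/mol for the oxazol-2-yl member, -1.6 kcal/mol for the pentafluorophenyl member; that takes the difference from +3.4 kcal/mol to +2.5 kcal/mol: a change of 0.9 kcal/mol.

Within the class (329 counted pairs from 315 reactions), a reaction energy shifts by 1.0 kcal/mol in the median, a difference by 0.6 kcal/mol (sizes only); eight in ten differences change by 1.6 kcal/mol at most; of 261 pairs with a lower member in the gas phase, that member is still the lower in the conductor-like model of acetonitrile in 227, the other one in none, and the call is too close in 34; that count includes this pair.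

In the case of one more pair from this class, estimate the difference in the conductor-like model of acetonitrile by the one in the gas phase; eight times out of ten the two lie within 1.6 kcal/mol; of the 261 ranked pairs the ranking survives in 227; the 0.6 kcal/mol of a difference compares with 1.0 kcal/mol for a reaction energy on its own: larger, though not double; the accuracy of the continuum model is not what these counts test.

Carried over unchanged, this pair's difference would be off by 0.9 kcal/mol, within the 1.6 kcal/mol allowed; and the oxazol-2-yl member keeps the lower reaction energy from the gas phase to the conductor-like model of acetonitrile.

How often such an estimate holds was counted on some computed cases of the class; for further cases it may hold less often.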